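`CC(=O)[N-:4]/[N+:3](C)=[N:7]/C(F)F.CO[C:8]#[CH:2]`

Ring of atoms where the bonds change: N4, N3, N7, C8 and C2, a ring of five atoms at the saddle point of this step: `CC(=O)[N-:4]/[N+:3](C)=[N:7]/C(F)F.CO[C:8]#[CH:2]>>CO[C:8]1=[CH:2][N:4](C(C)=O)[N:3](C)[N:7]1C(F)F`.

Take the two partners one at a time. The first, `CC(=O)[N-:4]/[N+:3](C)=[N:7]/C(F)F`, is an open chain with N4, N3 and N7 in a row. N4 carries the acetyl group and the formal minus charge. N3 carries a methyl group and the formal plus charge. N7 is double-bonded to N3 and carries the difluoromethyl group. The second partner, `[CH:2]#[C:8]OC`, is a terminal alkyne: C8 carries the methoxy group and C2 carries a hydrogen.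

So the nitrogen chain has two ends, N4 and N7, and the triple bond has two ends, C8 and C2. Which end meets which? The drawn product settles that: N7 goes to C8, the carbon with the methoxy group, and N4 goes to C2, the carbon with the hydrogen. N7-C8 forms and N4-C2 forms in the same step, so two new bonds appear. N7-N3 drops to a single bond. C8-C2 drops to a double bond. N4-N3 is drawn single on both sides of the arrow.

The product, `CO[C:8]1=[CH:2][N:4](C(C)=O)[N:3](C)[N:7]1C(F)F`, has a five-membered ring of three nitrogens and two carbons. The acetyl group stays on N4, the methyl group on N3 and the difluoromethyl group on N7, and the methoxy group stays on C8. C2 keeps its hydrogen. Every atom of both partners ends up in this one molecule, and no atom in it is drawn with a formal charge.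

Now the energy of this ring closure.

No structure was relaxed in a solvent: each number there rests on single points at the gas-phase geometries and is set against the gas phase; energies are electronic, at B3LYP-D3(BJ)/def2-SVP, the barrier counted from the complex of the two partners; 0.5 kcal/mol or less counts as about the same.

For this ring closure the calculation finds a barrier of 14.5 kcal/mol in the gas phase.

The conductor-like model raises the barrier by 1.4 kcal/mol in acetonitrile and raises it by 0.7 kcal/mol in toluene.

SMD raises the barrier by 1.1 kcal/mol in acetonitrile and lowers it by 0.4 kcal/mol in toluene: the second counts as about the same as in the gas phase.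

Between the conductor-like model and SMD the barrier differs most for toluene: by 1.1 kcal/mol, SMD's being the lower.

By charge is meant the IAO charge.

The labelled atoms are N4 with its acetyl group, N3 with its methyl group, N7 with its difluoromethyl group, C8 with its methoxy group and C2 with its hydrogen, and at them N7-C8 and N4-C2 form, N7-N3 drops to a single bond and C8-C2 drops to a double bond.

At the transition state the labelled atoms bear 0.24 e less charge, signs aside, than at the reactant end of the path.

Take 100 steps computed alike whose labelled atoms bear over 0.10 e less charge, signs aside, at the transition state: acetonitrile in the conductor-like model lowers the barrier in 31 of them, leaves it about the same in 35 and raises it in 34; this step is among the 34 with the higher barrier; in SMD acetonitrile raises this step's barrier.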